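At the reactant end of the path, every bond still stands as drawn on the left of `C[C@@]1(C(F)(F)F)C[C@@H:3]2[N:4]=[N:7][C@@:2]1(C)[N:5]=[N:9]2>>C[C@@]1(C(F)(F)F)C[CH:3]=[N:4][N:7]=[C:2]1C.[N:9]#[N:5]`. The step drawn here, read from left to right, is a retro-Diels-Alder loss of dinitrogen from the bicyclic adduct of an azine and an alkene. The reactant `C[C@@]1(C(F)(F)F)C[C@H:3]2[N:9]=[N:5][C@:2]1(C)[N:7]=[N:4]2` is a cage of three two-atom bridges strung between one pair of carbons, C2 and C3. One bridge is the pair N4 and N7, joined by a double bond. A second is the pair N5 and N9, also joined by a double bond. The third is a pair of carbons, a methylene group on the side of C3 and a quaternary carbon on the side of C2. Any two of the bridges close a six-membered ring, so the bicycle holds three such rings. The two ends of the cage differ. C2 carries a methyl group and no hydrogen, and its neighbours are N5, N7 and the quaternary carbon. C3 carries one hydrogen, and its neighbours are N4, N9 and the methylene group. The quaternary carbon carries a methyl group and a trifluoromethyl group, and it stands directly next to C2.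

Reading across the arrow, N5 and N9 are the atoms that depart. The bonds that tie them to the cage are C2-N5 and N9-C3, and these two bonds break. N5 and N9 stay bonded to each other and leave as `[N:9]#[N:5]`, and N5-N9 rises to a triple bond. The other nitrogen bridge stays in the molecule, and its bonding is rewritten: C2-N7 rises to a double bond, C3-N4 rises to a double bond, and N4-N7 drops to a single bond. No new link between atoms appears anywhere in the step: each change is a bond lost or a change of order between atoms already bonded.

The organic product `C[C:2]1=[N:7][N:4]=[CH:3]C[C@@]1(C)C(F)(F)F` is a single six-membered ring: two carbon-nitrogen double bonds joined through a nitrogen-nitrogen single bond, closed by the methylene group and the quaternary carbon. C2 keeps its methyl group and C3 keeps its hydrogen. The quaternary carbon keeps all four of its substituents and stays a stereocentre, while C2 and C3, drawn as stereocentres in the reactant, are stereocentres no longer in the product. How far have C2-N5 and N9-C3 come at the saddle point?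

How far a bond has come means the share that it has made of its change in Wiberg bond order between the path's two ends; energies are electronic, at B3LYP-D3(BJ)/def2-SVP, in the gas phase, counted from the minimum at the reactant end of the path. The step has a barrier of 9.2 kcal/mol and a reaction energy of -36.6 kcal/mol. The saddle point has C2-N5 at 1.84 Å (bond order 0.54) and N9-C3 at 1.78 Å (bond order 0.59). 42%: so far, on the mean, the two breaking bonds have come at the saddle point; over 376 steps of the class, computed alike, the median is 39%, and the middle eight tenths run from 36% to 42%: this step lies at the upper edge of that span, within a point of its end. Cut in two at their median reaction energy, -35.3 kcal/mol, these steps stand so: the more downhill half has its saddle points at a median of 38%, the other half at 39%: within a point of each other: in this class the two halves do not part; this step is of the more downhill half. Three classes computed alike, in the order of their median reaction energies, each with that median and with the median of how far the bonds have come at its saddle points: this step's own class, 376 steps: -35.3 kcal/mol, 39%; 35 steps of the kind a haloboration of an alkyne, boron and the halogen adding to one side over four centres: -12.2 kcal/mol, 41%; 47 steps of the kind an addition of a carboxylic acid to a carbodiimide over a ring of six, giving the O-acylisourea: -5.9 kcal/mol, 48%. On a next step of this step's class allow for 3 points to either side of the class's median: eight of ten or more of its steps lie within that.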